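Start with what sits on the atoms that react in `[H]/N=[C:6]1\[C-:9](O)[C@@H:5](O)[NH2+:7]1>>[H]/N=[C:6](\[C:9](O)=[CH:5]/O)[NH2:7]`: C5 carries a hydroxyl group and a hydrogen, C9 a hydroxyl group and the formal negative charge, N7 two hydrogens and the formal positive charge, and C6 a doubly bonded imino nitrogen with its own hydrogen. In this step, as in every member of its class, a carbon-nitrogen bond breaks and a carbon-carbon single bond becomes a double bond; the members are steps that start from one molecule, all from a public data set and recomputed here. Of a structure only the changing bonds, and which of them have an atom in common, decide on membership; 10 non-hydrogen atoms is the largest member's size.

So what are you looking at in this reactant? You have a single molecule built on a ring of four atoms, which you can trace as C5, C9, C6, N7 and back to C5. Count its charges and you find one positive and one negative, both inside that ring, on N7 and C9, and each of these two atoms is bonded to both C5 and C6. The molecule as a whole is neutral, and C5 is its one drawn stereocentre.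

Which bond breaks? N7-C5 breaks, and the ring opens. Which bond gains order in the drawing? C9-C5 rises to a double bond. What do you have in the product? It is an open chain with no formal charges, in which the new double bond carries a hydroxyl group at each end, and C6 bears the imino nitrogen and N7, now an amino group.

The two barriers told here count from the minimum at the reactant end of the path; in this class one molecule passes through the saddle point; all at B3LYP-D3(BJ)/def2-SVP, geometries and harmonic frequencies too, as an ideal gas at 298.15 K and 1 atm. The Gibbs free energy of activation is the electronic barrier plus the changes in zero-point energy and thermal enthalpy, plus the entropy term, which is minus the temperature times the change in entropy. In electronic energy the barrier is 12.1 kcal/mol, in free energy 11.0 kcal/mol: this step's correction comes to -1.1 kcal/mol. Counted over 74 of the class's steps, the correction has a median of -1.0 kcal/mol; the middle four fifths reach from -1.6 kcal/mol to -0.5 kcal/mol; the step told here lies inside that range. For a further step of the class: its electronic barrier less 1.0 kcal/mol, margin 0.6 kcal/mol: enough in at least four of five counted steps. 12.1 kcal/mol less 1.0 kcal/mol leaves 11.1 kcal/mol; computed: 11.0 kcal/mol; the gap, 0.1 kcal/mol, lies inside the margin.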